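`[CH2:2]=[NH+:6][CH2-:7].FC(F)[C:4]1=[CH:5]CCCC1`

Two bonds have to be made, C2-C4 and C7-C5, in this step: `[CH2:2]=[NH+:6][CH2-:7].FC(F)[C:4]1=[CH:5]CCCC1>>FC(F)[C@@:4]12CCCC[C@@H:5]1[CH2:7][NH:6][CH2:2]2`. C2-N6 drops to a single bond, and C4-C5 drops to a single bond. As drawn, from left to right, this step is a 1,3-dipolar cycloaddition of an azomethine ylide to an alkene. The group on the reacting carbon of the ring sits under the dipole's middle atom, and the ring that holds the reacting double bond points away from that atom.

Check the drawing atom by atom. C2 and C7 are the two carbon ends of the dipole, each a methylene group, and N6 stands between them with one hydrogen. The drawing puts a positive charge on N6 and a negative charge on C7. C4 is the ring carbon that bears the difluoromethyl group, and it carries no hydrogen; C5 is its neighbour in the ring and carries one hydrogen. The ring of the alkene has six atoms. The drawing pairs C2 with C4 and C7 with C5, and in the product C2, N6, C7, C5 and C4 make up a new ring. The drawn product holds no formal charge. A drawing shows where atoms end up and says nothing of energy or timing, so each of those matters gets tested at the atoms concerned.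

The terms of the test come next: the level is B3LYP-D3(BJ)/def2-SVP in the gas phase, the energies are given in electronic energy and a barrier is counted from the complex of the two partners, unless something else is named. Also, bond orders are Wiberg bond orders in the IAO basis.

How long are C2-C4 and C7-C5 on the climb? 24% of the way along the stretch of the path in which the bonds change, the electronic energy at B3LYP-D3(BJ)/def2-SVP in the gas phase lies 3.5 kcal/mol above the complex of the two partners; C2-C4 measures 2.64 Å (bond order 0.13), C7-C5 measures 2.66 Å (0.14).

Where does the transition state lie? The transition state comes at 38% of the stretch of the path in which the bonds change.

How high is that saddle point? The calculation finds a barrier of 4.4 kcal/mol above the complex of the two partners, in electronic energy at B3LYP-D3(BJ)/def2-SVP in the gas phase. Beside it stands a barrier of 5.1 kcal/mol above the complex of the two partners, in electronic energy at ωB97M-V/def2-TZVP//B3LYP-D3(BJ)/def2-SVP in the gas phase.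

A height says nothing on the bonds, so turn to them. How far have the two forming bonds changed at that saddle point? At the transition state the two forming bonds stand, on average, at 24% of their change in bond order; under 40% counts as early and over 60% as late, so it is early; the per cent of the stretch measures something else, the place on the way.

Does C7-C5 run ahead of C2-C4 there? At the transition state, C7-C5 and C2-C4 are about equally far along.

Timing along the whole stretch is the next thing to test. Does one bond change after the other, or do C7-C5 and C2-C4 move as a pair? Along the path C7-C5 and C2-C4 change together.

At what place is each bond half changed? C2-C4 is half changed at 56% of the stretch of the path in which the bonds change, and C7-C5 is half changed at 55% of that stretch. The path has a single stage.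

Now look past the saddle point, at the same two bonds, C2-C4 and C7-C5. What has become of them further along? 76% of the way along the stretch of the path in which the bonds change, the electronic energy at B3LYP-D3(BJ)/def2-SVP in the gas phase lies 18.8 kcal/mol below the complex of the two partners; C2-C4 measures 1.95 Å (bond order 0.75), C7-C5 measures 1.96 Å (0.79).

At 76% of that stretch the path is not yet at its end: the energy there lies 38.8 kcal/mol above the minimum at the product end of the path. The step as a whole has a -57.6 kcal/mol reaction energy between the minima at the two ends of the path, in electronic energy at B3LYP-D3(BJ)/def2-SVP in the gas phase. For steps of this kind the more reliable ωB97M-V/def2-TZVP puts the reaction energy about 9 kcal/mol lower than B3LYP-D3(BJ)/def2-SVP does, which would make it about -67 kcal/mol for this step.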